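The bonds to be made and broken in `C[C:1](=[S:8])[O:5][c:3]1ccc(-c2ccccc2Cl)cc1>>C[C:1]([S:8][c:3]1ccc(-c2ccccc2Cl)cc1)=[O:5]` are C3-S8, which forms, and C3-O5, which breaks. The step drawn here, read from left to right, is a 1,3 shift of an aryl group from oxygen to sulfur in O-aryl thiono compounds. The reactant, `C[C:1](=[S:8])[O:5][c:3]1ccc(-c2ccccc2Cl)cc1`, is a thiono ester of acetic acid: C1 carries a methyl group, a double bond to S8 and a single bond to O5, and O5 links C1 to the ring carbon C3. The product, `C[C:1](=[O:5])[S:8][c:3]1ccc(-c2ccccc2Cl)cc1`, is a thioester: C1 carries its methyl group, a double bond to O5 and a single bond to S8, and S8 links C1 to C3. Between these two drawings, O5-C1 rises to a double bond and C1-S8 drops to a single bond. In the reactant S8 has C1 as its one neighbour and O5 has two neighbours, C1 and C3; in the product O5 has C1 as its one neighbour and S8 has two neighbours, C1 and C3. C3 belongs to a benzene ring, and the two ring carbons next to it each bear a hydrogen. The ring position para to C3 carries a second benzene ring through a carbon-carbon single bond. In that second ring a chlorine atom stands on a carbon next to the linking carbon. Each side is one neutral molecule with no formal charges, and the two molecules are isomers.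

The geometries come from B3LYP-D3(BJ)/def2-SVP and stay the same at both levels; all energies are electronic energies in the gas phase; reaction energies are differences between the reactant and the product, each at its lowest located minimum. At B3LYP-D3(BJ)/def2-SVP this step's reaction energy is -10.9 kcal/mol; at B3LYP-D3(BJ)/def2-TZVP it is -13.3 kcal/mol: the reaction energy shifts by -2.4 kcal/mol. Among the 253 steps counted for this class, the shift has its median at -2.4 kcal/mol; -2.9 kcal/mol to -2.2 kcal/mol holds eight of ten; this step, one of those counted, lies inside that span. As to a further step of the class, the class's rule gives that step's reaction energy at B3LYP-D3(BJ)/def2-TZVP as the one at B3LYP-D3(BJ)/def2-SVP less 2.4 kcal/mol, give or take 0.5 kcal/mol (how far that span reaches from its median); such a margin covers the move from one level to the other and says nothing of the error left at the second. Worked on this step, -10.9 kcal/mol less 2.4 kcal/mol makes -13.3 kcal/mol: the value at B3LYP-D3(BJ)/def2-TZVP, to the tenth; without the median shift the two values lie 2.4 kcal/mol apart.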